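Problem. A chain with a formyl group on one side and an amidine carbon on the other gives up its two middle carbons as ethene: `[H]/N=[C:3](\N)[CH2:8][CH2:2][CH:1]=O>>[CH2:2]=[CH2:8].[H]/N=[C:3](\N)[CH:1]=O`. How high is the barrier, and how long are the three forming and breaking bonds C3-C1, C8-C3 and C2-C1 at the transition state? Give the answer in the following convention. The saddle point and the energies are the RGD1 data set's: electronic energies at B3LYP-D3/TZVP in the gas phase, each side as the set optimised it, each molecule on its own. The set assigned the saddle point to this reaction with a trained classifier and reports no path followed from it at a DFT level. Bond orders (Wiberg, IAO basis) and IAO charges are ours, at B3LYP-D3(BJ)/def2-SVP on the set's geometries.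

Solution. Read the structures. In the reactant `[H]/N=[C:3](\N)[CH2:8][CH2:2][CH:1]=O` the formyl carbon C1 is bonded to the methylene C2, C2 to the methylene C8, and C8 to the amidine carbon C3. In the products C2 and C8 make up ethene, `[CH2:2]=[CH2:8]`, and C1 is bonded directly to C3 in `[H]/N=[C:3](\N)[CH:1]=O`. So C8-C3 breaks, C2-C1 breaks and C3-C1 forms, while C8-C2 rises to a double bond. The reacting atoms form a ring of four atoms at the transition state.

How costly should such a ring be? The forecaster reasoned that a cyclic four-centre array of this kind lacks good orbital overlap. It therefore expected a barrier close to the cost of outright bond cleavage, with some relief expected from the two unsaturated carbons. The forecaster pictured the formyl carbon as substantially detached from C2 and bridging towards C3. It also expected C8-C3 to be strongly stretched, since the amino-substituted carbon should stabilise the departing fragment. Of the two breaking bonds, C8-C3 was expected to be slightly the longer, because the migrating formyl carbon should stay in closer contact.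

Now the calculation. The climb comes out as a barrier of 83.8 kcal/mol above the reactant. The blind forecast of 100.0 kcal/mol for the barrier lies 16.2 kcal/mol over the calculated value. For the step as a whole the data set has a 25.9 kcal/mol reaction energy. The way back has a 57.9 kcal/mol reverse barrier above the separate products.

The optimised saddle point shows lengths of 1.88 Å for C3-C1 and 2.22 Å for C8-C3 and 1.69 Å for C2-C1 at the transition state. For the bond to the amidine carbon: the forecast of 2.25 Å for C8-C3 is 0.03 Å longer than the calculated value and counts as a hit. On the formyl side, the forecast of 2.10 Å for C2-C1 is 0.41 Å longer than the calculated value. The bond orders speak to the same two bonds: the bond order of C2-C1 at the transition state, 0.68, is larger than that of C8-C3, 0.26. In shares of change, C8-C3 has made 73% of its change in bond order at the transition state, and C2-C1 has made 32% of its change in bond order. The new bond stands between them: C3-C1 has made 53% of its change in bond order.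

The answer: a barrier of 83.8 kcal/mol above the reactant at B3LYP-D3/TZVP; C3-C1 at 1.88 Å and C8-C3 at 2.22 Å and C2-C1 at 1.69 Å at the transition state.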